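The bonds that have to change in `C[C@@:9]1(c2cccc(Cl)c2)[CH:5]=[CH:4][O:3]1>>C/[C:9](c1cccc(Cl)c1)=[CH:5]/[CH:4]=[O:3]` are O3-C9, O3-C4, C5-C9 and C4-C5. As drawn, from left to right, this step is a four-electron ring opening of a 2H-oxete.

The reactant `C[C@@:9]1(c2cccc(Cl)c2)[CH:5]=[CH:4][O:3]1` is a four-membered ring, with C9, C5, C4 and O3 in that order round the ring and O3 joined back to C9. C9 is the one saturated ring atom. It carries a methyl group and a meta-chlorophenyl group, and its two ring bonds go to O3 and C5. With four different neighbours, C9 is a stereocentre, and the drawing gives its configuration. C5 and C4 share the double bond of the ring, and each bears one hydrogen. O3 is the ring oxygen, uncharged, with a single bond to C4 and a single bond to C9. The chlorine stands meta to the aromatic carbon joined to C9, and no bond of the aromatic ring is among those that change.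

O3-C9 breaks, and the four-membered ring opens. O3-C4 rises to a double bond. C5-C9 rises to a double bond. C4-C5 drops to a single bond. No bond forms between atoms that were apart in the reactant.

The product `C/[C:9](=[CH:5]/[CH:4]=[O:3])c1cccc(Cl)c1` is an open-chain unsaturated aldehyde. C4 now bears a carbonyl oxygen, O3, and keeps its hydrogen. C9 keeps the methyl and meta-chlorophenyl groups and is now a doubly bonded carbon with no stereocentre there. As drawn, the methyl group and C4 stand trans across the new double bond.

Counted from the reactant at its lowest located minimum: electronic energies, gas phase, geometries from B3LYP-D3(BJ)/def2-SVP throughout. The barrier of this step: 21.9 kcal/mol at B3LYP-D3(BJ)/def2-SVP; 19.4 kcal/mol at B3LYP-D3(BJ)/def2-TZVP; the move, -2.5 kcal/mol. Its class, 206 steps computed alike, has a median of -1.8 kcal/mol for that change, with eight of ten from -2.4 kcal/mol to -1.3 kcal/mol: this step lies under the lower end of that span. For a next step of this class computed alike: add the class's median to the barrier at B3LYP-D3(BJ)/def2-SVP and allow for 0.6 kcal/mol: so near the sum came to the barrier at B3LYP-D3(BJ)/def2-TZVP in eight of ten or more of these steps. Tried on this step: 20.1 kcal/mol expected, 19.4 kcal/mol found at B3LYP-D3(BJ)/def2-TZVP: off by 0.7 kcal/mol, outside the allowance.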